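What does this ylide do with its ethyl group, and how is the barrier of that step to be read?

Start with the groups on the reacting atoms in `C[N+:4](C)([CH2:2][CH3:7])[CH-:1][c:9]1ccncc1>>[CH2:7]=[CH2:2].C[N:4](C)[CH2:1][c:9]1ccncc1`. N4 carries the positive formal charge and four carbon substituents: two methyl groups, the ethyl group through its methylene carbon C2, and C1. C1 carries the negative formal charge and one hydrogen, and it is bonded to N4 and to C9, the carbon of a pyridine ring that stands opposite the ring nitrogen. In the ethyl group, C2 is the carbon on N4, and C7 is the methyl end, where H7 is one of three hydrogens.

The step drawn here, read from left to right, is an alpha',beta elimination of a free ammonium ylide over five centres, the ylide carbon taking the beta hydrogen, giving an alkene and a tertiary amine.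

Take the hydrogen first: H7-C7 breaks and H7-C1 forms, which joins H7 to the ylide carbon. On the other side of the ethyl group, C2-N4 breaks. C7-C2 rises to a double bond, the new bond of ethene, `[CH2:7]=[CH2:2]`. In the amine `C[N:4](C)[CH2:1][c:9]1ccncc1`, C1 is a neutral methylene carbon bearing the former H7 beside its original hydrogen, and N4 is a neutral nitrogen with three carbon substituents.

In this class one molecule passes through the saddle point; its barriers here are measured from the reactant at its lowest located minimum, at B3LYP-D3(BJ)/def2-SVP, on that level's own geometries and harmonic frequencies, the gas ideal at 1 atm, 298.15 K.

To reach a free energy of activation the electronic barrier is corrected for zero-point energy, for thermal enthalpy and, through minus the temperature times its change, for entropy.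

A correction of -3.5 kcal/mol leads from this step's barrier of 12.1 kcal/mol in electronic energy to 8.6 kcal/mol in free energy.

-2.9 kcal/mol is the median correction over 35 of the class's steps, and -4.2 kcal/mol to -1.5 kcal/mol holds four in five of them; the step told here lies inside that range.

To estimate a further step of this class, take 2.9 kcal/mol off its electronic barrier and expect to be within 1.4 kcal/mol, as for at least four in five counted steps.

Here: 9.2 kcal/mol with the median correction, 8.6 kcal/mol by the calculation: 0.6 kcal/mol apart, inside the margin. With the geometries unchanged, a better level, ωB97M-V/def2-TZVP, gives this step an electronic barrier of 21.8 kcal/mol.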